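The reactant as drawn, `CC(C)(C)[C:1]1=[CH:5][C@H:11]2[C:8](C)=[CH:2][C@@H:4]1[C:10](=O)[O:6]2`, carries a tert-butyl group on C1 and a methyl group on C8. What do these groups stand next to? C1 is bonded to C4, and C4 holds C10, the carbonyl carbon. C8 is bonded to C11, and C11 holds O6. C10 and O6 are bonded to each other, so these two atoms form a bridge between C4 and C11. Each group therefore stands one bond away from an end of the bridge.

What has to be known before the step can be named? The whole change as drawn: `CC(C)(C)[C:1]1=[CH:5][C@H:11]2[C:8](C)=[CH:2][C@@H:4]1[C:10](=O)[O:6]2>>CC(C)(C)[c:1]1[cH:4][cH:2][c:8](C)[cH:11][cH:5]1.O=[C:10]=[O:6]`. Two bonds break, C4-C10 and C11-O6. C10 and O6 leave as carbon dioxide, and the ring left behind is a benzene ring that keeps the tert-butyl group on C1 and the methyl group on C8. As drawn, from left to right, this step is a retro-Diels-Alder loss of carbon dioxide from the bicyclic adduct of a 2-pyrone and an alkyne.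

That much comes from the drawing. How high is the barrier, and how far does its number depend on the level? The drawing answers neither question, so a calculation has to speak, and a sceptic asks first where its geometries came from. The saddle point and the minima on both sides were optimised at B3LYP-D3(BJ)/def2-SVP, and every other level named below is a single point on those geometries. Throughout, the level is B3LYP-D3(BJ)/def2-SVP in the gas phase and the energies are given in electronic energy, unless something else is named; a barrier is counted from the reactant at its lowest located minimum.

Before any barrier stands on the page, what does the choice of level do to it? Begin with a change of basis set alone. In electronic energy in the gas phase, the change from B3LYP-D3(BJ)/def2-SVP to B3LYP-D3(BJ)/6-31G(d)//B3LYP-D3(BJ)/def2-SVP moves the barrier, counted from the reactant at its lowest located minimum, by 0.8 kcal/mol, which counts as about the same. Two levels remain, and each carries another functional and another basis set in its name. Take the first of them. In electronic energy in the gas phase, the change from B3LYP-D3(BJ)/def2-SVP to M06-2X/6-311+G(d,p)//B3LYP-D3(BJ)/def2-SVP raises the barrier, counted from the reactant at its lowest located minimum, by 5.3 kcal/mol. Now the second. In electronic energy in the gas phase, the change from B3LYP-D3(BJ)/def2-SVP to ωB97X-D/def2-TZVP//B3LYP-D3(BJ)/def2-SVP raises the barrier, counted from the reactant at its lowest located minimum, by 4.0 kcal/mol.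

With the shifts in hand, what are the barriers themselves? On the geometries optimised at B3LYP-D3(BJ)/def2-SVP, the saddle point's and those of the minima on both sides, the barrier in electronic energy above the reactant at its lowest located minimum in the gas phase comes to 14.7 kcal/mol at B3LYP-D3(BJ)/def2-SVP, 13.9 kcal/mol at B3LYP-D3(BJ)/6-31G(d), 20.0 kcal/mol at M06-2X/6-311+G(d,p) and 18.7 kcal/mol at ωB97X-D/def2-TZVP.

The same scepticism applies to the two ends of the reaction: how far apart do they lie, level by level? For the geometry's own level, the calculation has a reaction energy in electronic energy between the separate, relaxed molecules of the two sides at B3LYP-D3(BJ)/def2-SVP in the gas phase that comes to -42.2 kcal/mol. Beside it stands a reaction energy in electronic energy between the separate, relaxed molecules of the two sides at B3LYP-D3(BJ)/6-31G(d)//B3LYP-D3(BJ)/def2-SVP in the gas phase that comes to -41.0 kcal/mol. Next comes a reaction energy in electronic energy between the separate, relaxed molecules of the two sides at M06-2X/6-311+G(d,p)//B3LYP-D3(BJ)/def2-SVP in the gas phase that comes to -39.4 kcal/mol. The last entry is a reaction energy in electronic energy between the separate, relaxed molecules of the two sides at ωB97X-D/def2-TZVP//B3LYP-D3(BJ)/def2-SVP in the gas phase that comes to -43.2 kcal/mol.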